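First thought of the forecaster on seeing the two structures: this should be a cycloaddition in which a four-carbon diene closes onto an alkene. I want the bookkeeping down before any of the reasoning, or the labels will confuse me later. The labelled reaction is `[CH2:1]=[CH:7][CH:6]=[CH2:2].COC(=O)[C:8](Br)=[CH2:4]>>COC(=O)[C@:8]1(Br)[CH2:2][CH:6]=[CH:7][CH2:1][CH2:4]1`. For the names used from here on, partner A is `[CH2:1]=[CH:7][CH:6]=[CH2:2]`, which bears C1, C2, C6 and C7, and partner B is `[CH2:4]=[C:8](Br)C(=O)OC`, which bears C4 and C8. C8 is the alkene carbon that bears both the bromine and the ester group, and C4 is the plain methylene end. C1-C4 forms and C2-C8 forms, so a six-membered carbocycle closes, and in the product C8 is a ring carbon with four non-hydrogen neighbours. In the drawn structures C1-C7 drops to a single bond, C6-C2 drops to a single bond, C4-C8 drops to a single bond, and C7-C6 rises to a double bond. The path looked at here is the exo one, with the ester carbonyl group s-cis to the reacting double bond beside it, and the reacting atoms make a ring of six at the saddle point.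

Now the forecast, retold briefly. The forecaster reasoned that the ester group would help the alkene react. It also expected a price in free energy for bringing two separate molecules into one. The forecaster thought that the exo arrangement should cost a touch extra. From these points it guessed a middling barrier.

On the geometry, the forecaster argued that the diene end would attack the unsubstituted C4 most readily. The contact at C4 was therefore expected to be the tighter of the two at the saddle point. The forecaster assumed that the two substituents on C8 would hold back the bond to that carbon. That contact was expected to stay the more open one.

On the position of the saddle point, the forecaster judged that both new contacts would still be stretched compared with finished single bonds. It reasoned that a ring closure releasing energy should have a saddle point on the reactant side. The committed guess was early.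

On to the computed geometry, starting with the contact at the methylene end. The optimised saddle point has C1-C4 measuring 2.07 Å at the transition state, and the forecast of 2.15 Å for C1-C4 is 0.08 Å longer than the calculated value and counts as a hit. For reference, the finished ring shows C1-C4 measuring 1.54 Å at the product end of the path.

Next the contact at the carbon that carries bromine and ester. Here the structure has C2-C8 measuring 2.51 Å at the transition state. The forecast of 2.55 Å for C2-C8 is 0.04 Å longer than the calculated value and counts as a hit. Side by side, C2-C8 at the transition state, 2.51 Å, is longer than C1-C4, 2.07 Å.

How far along are the bonds? A note on definitions: the bond orders are of Wiberg's kind, in the IAO basis and the charges are IAO charges, at B3LYP-D3(BJ)/def2-SVP. In those terms C1-C4 has made 46% of its change in bond order at the transition state, whereas C2-C8 has made 24% of its change in bond order. The old pi bonds are worth a glance as well: the diene shows a C1-C7 bond order of 1.46 and a C6-C2 bond order of 1.59, with a C7-C6 bond order of 1.35 in the middle. The alkene of partner B keeps a C4-C8 bond order of 1.44. The calculation also assigns a synchronicity of 0.68 at the transition state, and along the path the bonds change in one stage. Averaging over the new bonds, on average the two forming bonds stand at 35% of their change in bond order at the transition state. Regarding the position of the saddle point, the blind forecast that the transition state would be early holds: this is an early transition state.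

Charge flow between the two molecules is one line in my notes: partner A has given up 0.13 e of charge at the transition state.

Energies at the end. Convention for everything below: energies are given in free energy (low modes after Grimme, 1 M) at ωB97M-V/def2-TZVP//B3LYP-D3(BJ)/def2-SVP in the gas phase, unless something else is named, and a barrier is counted from the separated molecules. The thermodynamic side of the ring closure is a reaction energy in free energy (low modes after Grimme, 1 M) between the separate, relaxed molecules of the two sides at ωB97M-V/def2-TZVP//B3LYP-D3(BJ)/def2-SVP in the gas phase that comes to -32.9 kcal/mol. For the cost of bending each molecule into its saddle-point shape, the electronic distortion energy of partner B at B3LYP-D3(BJ)/def2-SVP in the gas phase, 10.9 kcal/mol, is smaller than that of partner A, 18.3 kcal/mol. Against that stands an electronic interaction energy of -18.4 kcal/mol between the two distorted partners at the transition state at B3LYP-D3(BJ)/def2-SVP in the gas phase. The result on the geometry level is a barrier in electronic energy above the separated molecules at B3LYP-D3(BJ)/def2-SVP in the gas phase that comes to 10.9 kcal/mol. The number that I actually want to remember for this step is a barrier in free energy (low modes after Grimme, 1 M) above the separated molecules at ωB97M-V/def2-TZVP//B3LYP-D3(BJ)/def2-SVP in the gas phase that comes to 30.6 kcal/mol. On the height of the climb, the blind forecast of 24.0 kcal/mol for the barrier in free energy (low modes after Grimme, 1 M) above the separated molecules at ωB97M-V/def2-TZVP//B3LYP-D3(BJ)/def2-SVP in the gas phase lies 6.6 kcal/mol under the calculated value.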